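Everything starts from one drawing: `CC[B:6](CC)[C@@H:9]1[CH:2]=[CH:7][C:5](Br)=[CH:4]1>>CC[B:6](CC)[C@H:2]1[CH:9]=[CH:4][C:5](Br)=[CH:7]1`.

On first sight the forecaster thought that the diethylboryl group would slide across the ring edge between C9 and C2. The forecaster reasoned that the two sides were one molecule reflected. It concluded that the transition state should be the symmetric point of the path, with boron bridging C9 and C2 equally. A point like that would be central, and the forecaster judged that this position was strictly required. The forecaster argued that the empty orbital on boron should make the shift easy. It thought that the bridge would be a stabilised arrangement of three centres and two electrons. The ethyl groups were expected to add slightly to the cost of emptying that orbital, a mistaken premise, since the orbital is already empty and bridging would partly fill it. The forecaster judged that the remote bromine on C5 would change little. It therefore expected the barrier to reflect an easy shift. The forecaster reasoned that each partial bond in the bridge would stretch well beyond a normal boron-carbon single bond, and it assumed that the two would be equal.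

What has to be checked, then, and in what order? The drawing settles the bookkeeping: B6-C9 breaks and B6-C2 forms, while C2-C7 and C5-C4 drop to single bonds and C9-C4 and C7-C5 rise to double bonds. The step drawn here, read from left to right, is a [1,5]-sigmatropic shift of a boryl group around a cyclopentadiene ring. The two sides of this step are mirror images of one molecule, which a drawing without stereo marks does not show: the step is degenerate.

Does a genuine saddle point connect the two sides? The calculation locates one, with a single imaginary frequency of 299i cm-1. Along the path the bonds change in one stage. What moves in that mode? B6-C2 makes up 53% of the stretching of the two forming and breaking bonds in the imaginary mode, and B6-C9 makes up 47% of the stretching of the two forming and breaking bonds in the imaginary mode.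

Next come the distances, one bond at a time. The path opens with B6-C9 at 1.62 Å at the reactant end of the path. The optimised structure of the saddle point has B6-C9 at 1.79 Å at the transition state; the forecast of 1.90 Å for B6-C9 is 0.11 Å longer than the calculated value and counts as a hit. For the incoming partner, the same structure has B6-C2 at 1.81 Å; the forecast of 1.90 Å for B6-C2 is 0.09 Å longer than the calculated value and counts as a hit. The path closes with B6-C2 at 1.61 Å at the product end of the path. Set side by side, B6-C2 at the transition state, 1.81 Å, and B6-C9, 1.79 Å, are about the same.

Distances alone leave open how far the bonding has moved, so bond orders are needed. Charges are IAO charges and bond orders are Wiberg bond orders in the IAO basis, at B3LYP-D3(BJ)/def2-SVP. Boron is shared between a B6-C2 bond order of 0.51 at the transition state and a B6-C9 bond order of 0.53. Along one side of the ring stand a C9-C4 bond order of 1.28 and a C2-C7 bond order of 1.30. Along the other stand a C7-C5 bond order of 1.42 and a C5-C4 bond order of 1.42. How far along does that put the two bonds at boron? B6-C2 stands at 51% of its change in bond order, and B6-C9 stands at 45% of its change in bond order. The two forming and breaking bonds have made 48% of their change in bond order on average. On where the saddle point lies, the blind forecast that the transition state would be central holds: the transition state is central.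

What happens to the charge on the migrating atom? The computed values are B6 with a charge of 0.34 e at the reactant end of the path and B6 with a charge of 0.28 e at the transition state. At the carbon being left, the values are C9 with a charge of -0.23 e at the reactant end of the path and C9 with a charge of -0.19 e at the transition state. At the carbon being reached, they are C2 with a charge of -0.14 e at the reactant end of the path and C2 with a charge of -0.18 e at the transition state.

One question remains: how high is the climb? The setting, unless another is named: free energy (low modes after Grimme, 1 atm), ωB97M-V/def2-TZVP//B3LYP-D3(BJ)/def2-SVP, the gas phase, with a barrier measured from the minimum at the reactant end of the path. For this step the calculation arrives at a barrier that comes to 4.5 kcal/mol in free energy (low modes after Grimme, 1 atm) above the minimum at the reactant end of the path at ωB97M-V/def2-TZVP//B3LYP-D3(BJ)/def2-SVP in the gas phase. The blind forecast of 12.5 kcal/mol for the barrier in free energy (low modes after Grimme, 1 atm) above the minimum at the reactant end of the path at ωB97M-V/def2-TZVP//B3LYP-D3(BJ)/def2-SVP in the gas phase lies 8.0 kcal/mol over the calculated value.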